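`CO[C:2](=[CH2:4])[O:5][CH2:3][C:1](N1CCCC1)=[CH2:8]`

Take the ring of six atoms in which the bonds change, C4, C2, O5, C3, C1 and C8, and read it off the reaction as drawn: `CO[C:2](=[CH2:4])[O:5][CH2:3][C:1](N1CCCC1)=[CH2:8]>>CO[C:2]([CH2:4][CH2:8][C:1](N1CCCC1)=[CH2:3])=[O:5]`. What happens around that ring? C4-C8 forms and O5-C3 breaks. In the same step C2-O5 rises to a double bond and C3-C1 rises to a double bond, while C4-C2 drops to a single bond and C1-C8 drops to a single bond. At the saddle point, these six atoms lie roughly as in the chair form of cyclohexane. The step drawn here, read from left to right, is a Claisen-type [3,3]-sigmatropic rearrangement of an allyl vinyl or allyl aryl ether, sulfide or amine.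

How high is the barrier of this step? And is it one number, or does it move with the kind of energy and the level of theory you ask for? Let us fix the terms: unless something else is named, an energy here is an electronic energy at ωB97M-V/def2-TZVP on geometries from B3LYP-D3(BJ)/def2-SVP in the gas phase and a barrier is counted from the reactant at its lowest located minimum. The step then faces a barrier of 30.0 kcal/mol at ωB97M-V/def2-TZVP//B3LYP-D3(BJ)/def2-SVP in the gas phase, in electronic energy, above the reactant at its lowest located minimum.

Now walk through the kinds of energy, starting from that bare electronic energy. What does zero-point energy do? You reach a barrier of 28.2 kcal/mol at ωB97M-V/def2-TZVP//B3LYP-D3(BJ)/def2-SVP in the gas phase, in electronic energy with zero-point energy, above the reactant at its lowest located minimum. For comparison, going from electronic energy to electronic energy with zero-point energy at B3LYP-D3(BJ)/def2-SVP in the gas phase lowers the barrier, counted from the reactant at its lowest located minimum, by 1.8 kcal/mol.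

The enthalpy of activation is the difference in enthalpy between the transition state and the reactant. Here you find a barrier of 28.1 kcal/mol at ωB97M-V/def2-TZVP//B3LYP-D3(BJ)/def2-SVP in the gas phase, in enthalpy, above the reactant at its lowest located minimum. In the same way, going from electronic energy to enthalpy at B3LYP-D3(BJ)/def2-SVP in the gas phase lowers the barrier, counted from the reactant at its lowest located minimum, by 1.9 kcal/mol.

And the free energy? The step shows a barrier of 29.0 kcal/mol at ωB97M-V/def2-TZVP//B3LYP-D3(BJ)/def2-SVP in the gas phase, in free energy (harmonic, 1 atm), above the reactant at its lowest located minimum. Likewise, going from electronic energy to free energy (harmonic, 1 atm) at B3LYP-D3(BJ)/def2-SVP in the gas phase moves the barrier, counted from the reactant at its lowest located minimum, by 1.0 kcal/mol: the two values count as about the same.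

What of the low modes? The figure becomes a barrier of 28.5 kcal/mol at ωB97M-V/def2-TZVP//B3LYP-D3(BJ)/def2-SVP in the gas phase, in free energy (low modes after Grimme, 1 atm), above the reactant at its lowest located minimum. Once more for comparison, going from electronic energy to free energy (low modes after Grimme, 1 atm) at B3LYP-D3(BJ)/def2-SVP in the gas phase lowers the barrier, counted from the reactant at its lowest located minimum, by 1.5 kcal/mol.

And the standard state? Here you read a barrier of 29.0 kcal/mol at ωB97M-V/def2-TZVP//B3LYP-D3(BJ)/def2-SVP in the gas phase, in free energy (harmonic, 1 M), above the reactant at its lowest located minimum. Its partner with the low modes treated as before is a barrier of 28.5 kcal/mol at ωB97M-V/def2-TZVP//B3LYP-D3(BJ)/def2-SVP in the gas phase, in free energy (low modes after Grimme, 1 M), above the reactant at its lowest located minimum.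

Now hold the structures still and change only the level of theory. Keeping the structures of the saddle point and of the minima on both sides as B3LYP-D3(BJ)/def2-SVP gave them, the barrier in electronic energy above the reactant at its lowest located minimum in the gas phase is 24.3 kcal/mol at B3LYP-D3(BJ)/def2-SVP, 24.0 kcal/mol at B3LYP/6-31G(d), 22.5 kcal/mol at B3LYP-D3(BJ)/6-31G(d), 22.6 kcal/mol at B3LYP-D3(BJ)/def2-TZVP and 30.0 kcal/mol at ωB97M-V/def2-TZVP.

Set these against the level that produced the geometries. To begin with, in electronic energy in the gas phase, the change from B3LYP-D3(BJ)/def2-SVP to B3LYP/6-31G(d)//B3LYP-D3(BJ)/def2-SVP moves the barrier, counted from the reactant at its lowest located minimum, by 0.3 kcal/mol: the two values count as about the same. Then, in electronic energy in the gas phase, the change from B3LYP-D3(BJ)/def2-SVP to B3LYP-D3(BJ)/6-31G(d)//B3LYP-D3(BJ)/def2-SVP lowers the barrier, counted from the reactant at its lowest located minimum, by 1.8 kcal/mol. And then, in electronic energy in the gas phase, the change from B3LYP-D3(BJ)/def2-SVP to B3LYP-D3(BJ)/def2-TZVP//B3LYP-D3(BJ)/def2-SVP lowers the barrier, counted from the reactant at its lowest located minimum, by 1.7 kcal/mol.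

Where does the step lead? The step shows a -37.9 kcal/mol reaction energy at B3LYP-D3(BJ)/def2-SVP in the gas phase, in electronic energy, between the minima at the two ends of the path. The path ends with a -38.9 kcal/mol reaction energy at ωB97M-V/def2-TZVP//B3LYP-D3(BJ)/def2-SVP in the gas phase, in electronic energy, between the minima at the two ends of the path.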